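Question: in the step `C=[C:8]1O[C:2](O)=[CH:1][N:5]1N>>C=[C:8]1O[C:2]1(O)/[CH:1]=[N:5]/N`, which bonds change between the labelled atoms, and what margin goes with the barrier of a further step of its class?

The reactant is a five-membered ring of C8, the ring oxygen, C2, C1 and N5, in which C2 carries a hydroxyl group, C1 one hydrogen, N5 an amino group and C8 an exocyclic methylene group. What changes in this step is this: a carbon-carbon bond forms, a carbon-nitrogen bond breaks, a carbon-nitrogen single bond becomes a double bond and a carbon-carbon double bond becomes a single bond; the class of this step holds steps that start from one molecule, taken from two public data sets and computed anew, that share one pattern of such changes with it. The class takes in which changing bonds share an atom and leaves out all else in a structure; in size the members go up to 10 non-hydrogen atoms.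

The ring holds one double bond, between C2 and C1. C8 is bonded to N5 and to the ring oxygen, and that oxygen also joins C2, so C2 and C8 share a neighbour. C2-C8 forms between these two ring carbons. N5-C8 breaks, and the five-membered ring is lost. N5-C1 rises to a double bond, and C2-C1 drops to a single bond. At the saddle point the reacting atoms C1, C2, C8 and N5 form a ring of four atoms.

The product holds a new three-membered ring of C2, C8 and the oxygen. C2 now bears the hydroxyl group and C1 as a side chain, and C1 has its hydrogen and its double bond to N5, which bears the amino group.

The two barriers told here count from the minimum at the reactant end of the path; in this class one molecule passes through the saddle point; all at B3LYP-D3(BJ)/def2-SVP, geometries and harmonic frequencies too, as an ideal gas at 298.15 K and 1 atm. A Gibbs free energy of activation adds to the electronic barrier the changes in zero-point energy, thermal enthalpy and, times minus the temperature, entropy. In electronic energy the barrier is 73.6 kcal/mol, in free energy 70.7 kcal/mol: this step's correction comes to -2.9 kcal/mol. By itself the entropy term is -0.3 kcal/mol: on one molecule's way to the saddle point, translation and nearly all rotation stay as they were. Among 194 steps of this class the correction runs from -3.4 kcal/mol to -0.6 kcal/mol in four cases of five, with -1.7 kcal/mol as its median; the step told here lies inside that range. The rule to carry over: electronic barrier less 1.7 kcal/mol gives the barrier in free energy, within 1.7 kcal/mol for at least four in five counted steps. Checked on this step itself: 71.9 kcal/mol from the rule, 70.7 kcal/mol from the calculation, a distance of 1.2 kcal/mol, inside the margin.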